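Let us put the step on the board as drawn: `n1[nH][cH:6][cH:1][c:4]1[OH:8]>>N1=[C:4]([O-:8])[CH2:1][CH+:6]N1`. Of the two bonds to the travelling hydrogen, the one to the hydroxyl oxygen and the one to the neighbouring ring carbon, which has come furthest at the transition state?

We have a five-membered ring with two adjacent nitrogens and a hydroxyl group on a ring carbon. The hydroxyl hydrogen crosses to the adjacent ring carbon: O8-H8 breaks and C1-H8 forms. The product is drawn with an oxide on the ring and a cationic carbon next to the ring nitrogen that bears hydrogen.

The Wiberg bond orders (IAO basis, at B3LYP-D3(BJ)/def2-SVP) of the bonds that change, each at the reactant end of the path, at the transition state and at the product end: C1-H8 0.00, 0.41, 0.92; O8-H8 0.86, 0.28, 0.02; O8-C4 1.07, 1.32, 1.74; C6-C1 1.50, 1.26, 1.06; C4-C1 1.28, 1.02, 0.92. For the hydrogen H8 between the hydroxyl oxygen and the ring carbon beside the carbinol carbon, the calculation finds that at the transition state O8-H8, which breaks, has gone through 69% of its change in bond order, the most among the bonds that form or break, and C1-H8, which forms, through 45%, the least. A synchronicity of 1 would mean that the bonds that form or break (C1-H8 and O8-H8) have all gone through the same share of their change in bond order at the transition state; it is 0.79, and the bonds that only change their order are not counted in it.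

Again reactant end, transition state, product end of the path: the named atoms' IAO charges, at B3LYP-D3(BJ)/def2-SVP, in e: O8 -0.46, -0.54, -0.45; H8 0.36, 0.34, 0.17; C1 -0.30, -0.42, -0.33; C6 -0.08, -0.03, -0.08; C4 0.28, 0.38, 0.40. C1 is the ring carbon that sits between the oxygen-bearing carbon C4 and the carbon C6, and the hydrogen H8 is drawn on it in the product; in the computed charges the largest shift toward negative charge among the named atoms on the way to the transition state is C1's: 0.12 e. Signs left aside, there is more charge on the named atoms at the transition state than at the reactant end of the path or at the product end. The Wiberg orders of an atom's own changing bonds, summed at the reactant end of the path, then at the transition state, then at the product end: C1 (C1-H8, C6-C1 and C4-C1): 2.78, 2.69, 2.90, with a value at the transition state that is neither its lowest nor its highest by as much as 0.10.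

For this hop of H8 across a ring of four atoms at the transition state, with oxygen, C4 and C1 as the other members, we get a barrier of 77.1 kcal/mol in electronic energy above the minimum at the reactant end of the path at ωB97M-V/def2-TZVP//B3LYP-D3(BJ)/def2-SVP in the gas phase.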